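Student: In `N[O:6][C:1](N)=O.N=[C:7]=[O:5]>>[H]/N=[C:7](/[O:5][C:1](N)=O)[O:6]N`, which bonds have to be made and broken, and how far does the barrier of this step move between two kinds of calculation?

Tutor: O6-C7 and C1-O5 have to be made, and C1-O6 has to be broken. What changes in this step is this: two carbon-oxygen bonds form, a carbon-oxygen bond breaks and a carbon-oxygen double bond becomes a single bond; the class of this step holds steps that start from two molecules, taken from a public data set and computed anew, that share one pattern of such changes with it. Of a structure only the changing bonds, and which of them have an atom in common, decide on membership; 10 non-hydrogen atoms is the largest member's size. Now look at what sits on those atoms. One partner, `N[O:6][C:1](N)=O`, has a carbonyl carbon, C1, which bears a doubly bonded oxygen, an amino group and O6. O6 links C1 to a second amino group, so this oxygen stands between a carbon and a nitrogen. The other partner, `N=[C:7]=[O:5]`, is isocyanic acid: C7 carries a double bond to O5 on one side and a double bond to a nitrogen with one hydrogen on the other. C7-O5 drops to a single bond. At the saddle point the reacting atoms C1, O6, C7 and O5 form a ring of four atoms. The product is an open chain in which O5 is the new link between C1 and C7, and C7 now bears O5, O6 and its doubly bonded nitrogen. O6 now bears C7 and its amino group, and C1 bears O5, its doubly bonded oxygen and its amino group.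

Barriers from the separated molecules, in electronic energy, in the gas phase, on geometries optimised at B3LYP-D3(BJ)/def2-SVP. This step's barrier is 43.3 kcal/mol at B3LYP-D3(BJ)/def2-SVP and 47.5 kcal/mol at ωB97M-V/def2-TZVP: it moves by +4.2 kcal/mol. Over 102 steps of the class, computed alike, that change has a median of +2.9 kcal/mol; its middle eight tenths run from +1.4 kcal/mol to +4.6 kcal/mol: this step lies inside that span. What carries over to a next step computed alike is the barrier at B3LYP-D3(BJ)/def2-SVP plus the class's median, with an allowance of 1.7 kcal/mol, as an estimate of the barrier at ωB97M-V/def2-TZVP: of the steps counted, eight of ten or more bear that out. If nothing is added, this step's barrier at B3LYP-D3(BJ)/def2-SVP is 4.2 kcal/mol off the one at ωB97M-V/def2-TZVP; adding the median gives 46.2 kcal/mol and leaves 1.3 kcal/mol: within the allowance. This step is itself among the 102 steps counted.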